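`O=C(c1cccc([C:1]#[N+:6][S-:2])c1)C(F)(F)F.C[CH:8]=[CH2:4]`

Two new bonds have to be made, C1-C8 and S2-C4, in `O=C(c1cccc([C:1]#[N+:6][S-:2])c1)C(F)(F)F.C[CH:8]=[CH2:4]>>C[C@@H:8]1[C:1](c2cccc(C(=O)C(F)(F)F)c2)=[N:6][S:2][CH2:4]1`. C8-C4 drops to a single bond. C1-N6 is drawn triple on the left and double on the right.

What does each partner bring? On the left, the chain runs from C1 through N6 to S2, with a formal plus charge on N6 and a formal minus charge on S2. C1 carries a benzene ring, and that ring bears, in the meta position, a ketone carbonyl with a trifluoromethyl group. This part of the molecule is drawn alike on both sides. In the alkene, C8 carries the methyl group and C4 is the methylene end. C1 thus ends up bonded to the carbon with the methyl group, and S2 to the methylene end.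

The product `C[C@H]1CSN=C1c1cccc(C(=O)C(F)(F)F)c1` has a new ring of five atoms.

The step drawn here, read from left to right, is a 1,3-dipolar cycloaddition of a nitrile sulfide to an alkene.

Three questions remain open. How high is the saddle point between these two ends? What happens to that figure when the method of calculation changes, or when a continuum surrounds the molecules? And where does the step lead?

The height of a saddle point needs a convention before it becomes a number. The level is ωB97M-V/def2-TZVP//B3LYP-D3(BJ)/def2-SVP in the gas phase and the energies are given in electronic energy, unless something else is named; a barrier is counted from the separated molecules. The step from the two reactants faces a barrier in electronic energy above the separated molecules at ωB97M-V/def2-TZVP//B3LYP-D3(BJ)/def2-SVP in the gas phase that comes to 9.2 kcal/mol.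

Now the geometries stay as they are, and only the energy evaluation changes. On the geometries optimised at B3LYP-D3(BJ)/def2-SVP, the saddle point's and those of the minima on both sides, the barrier in electronic energy above the separated molecules in the gas phase comes to 4.8 kcal/mol at B3LYP-D3(BJ)/def2-SVP, 6.1 kcal/mol at PBE0-D3(BJ)/def2-TZVP, 8.4 kcal/mol at ωB97X-D/def2-SVP and 9.2 kcal/mol at ωB97M-V/def2-TZVP.

Each of these can also be read as a shift from the level that produced the geometries. Set against B3LYP-D3(BJ)/def2-SVP, PBE0-D3(BJ)/def2-TZVP//B3LYP-D3(BJ)/def2-SVP raises the barrier, counted from the separated molecules, by 1.3 kcal/mol, both in electronic energy in the gas phase. In the same way, set against B3LYP-D3(BJ)/def2-SVP, ωB97X-D/def2-SVP//B3LYP-D3(BJ)/def2-SVP raises the barrier, counted from the separated molecules, by 3.6 kcal/mol, both in electronic energy in the gas phase.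

What does a continuum do to the barrier? Two solvents and two models can be set side by side. For acetonitrile, going from the gas phase to a conductor-like polarizable continuum model of acetonitrile at B3LYP-D3(BJ)/def2-SVP, in electronic energy, raises the barrier, counted from the separated molecules, by 2.5 kcal/mol. With the other model, going from the gas phase to the SMD (solvation model based on density) continuum model of acetonitrile at B3LYP-D3(BJ)/def2-SVP, in electronic energy, raises the barrier, counted from the separated molecules, by 2.9 kcal/mol. For toluene, going from the gas phase to a conductor-like polarizable continuum model of toluene at B3LYP-D3(BJ)/def2-SVP, in electronic energy, raises the barrier, counted from the separated molecules, by 1.3 kcal/mol. With the other model, going from the gas phase to the SMD (solvation model based on density) continuum model of toluene at B3LYP-D3(BJ)/def2-SVP, in electronic energy, raises the barrier, counted from the separated molecules, by 2.2 kcal/mol.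

Where does the step lead?

The step has a reaction energy of -37.7 kcal/mol in electronic energy between the minima at the two ends of the path at B3LYP-D3(BJ)/def2-SVP in the gas phase.

The calculation also has a reaction energy of -48.1 kcal/mol in electronic energy between the minima at the two ends of the path at ωB97M-V/def2-TZVP//B3LYP-D3(BJ)/def2-SVP in the gas phase.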